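A: The step is `CCOC(=O)c1ccc([N:6]2[CH2:7][C:5]2(C#N)C#N)cc1>>CCOC(=O)c1ccc([N+:6](=[CH2:7])[C-:5](C#N)C#N)cc1`. C5-C7 breaks, and N6-C7 rises to a double bond. Nothing forms between atoms that start apart.

B: What surrounds those atoms in the reactant?

A: In `CCOC(=O)c1ccc([N:6]2[CH2:7][C:5]2(C#N)C#N)cc1`, N6, C5 and C7 make up a three-membered ring. C7 is a methylene carbon with two hydrogens, and C5 bears two cyano groups. N6 carries an aryl ring, and the para position of that ring holds the ethyl ester group.

B: That ring has three bonds. Where does it open?

A: Between the two carbons, at C5-C7. N6 stays attached to both carbons, so the three ring atoms become an open chain with N6 in the middle.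

B: Where do the formal charges land?

A: The reactant has none. In `[CH2:7]=[N+:6](c1ccc(C(=O)OCC)cc1)[C-:5](C#N)C#N`, N6 bears a formal plus and C5 a formal minus. N6 now counts four bonds to its three neighbours, and C7 is a methylene end doubly bonded to N6. C5 keeps three neighbours, N6 and the two cyano carbons, and carries a lone pair as drawn.

B: Do the groups at the edges take part in any bond change?

A: As drawn, they stay as they were. The two cyano groups stand on C5 on both sides of the arrow, and the ester group keeps its place on the aryl ring.

B: How high is the pass for opening this ring?

A: Energies are electronic, at B3LYP-D3(BJ)/def2-SVP; the barrier is counted from the minimum at the reactant end of the path; each number in a solvent rests on single points at the gas-phase geometries and is set against the gas phase; 0.5 kcal/mol or less counts as about the same. For the ring opening the calculation finds a barrier of 24.6 kcal/mol in the gas phase.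

B: So the path runs from the closed ring of N6, C5 and C7 to the open chain.

A: In acetonitrile the conductor-like model lowers the barrier by 1.9 kcal/mol and SMD lowers it by 1.8 kcal/mol. In toluene the conductor-like model lowers the barrier by 0.9 kcal/mol and SMD lowers it by 1.1 kcal/mol. In the conductor-like model the barrier comes out 1.0 kcal/mol lower in acetonitrile than in toluene. The charges are IAO charges.

B: The labelled atoms are N6, the nitrogen bearing the aryl ring, C5, the carbon with the two cyano groups, and C7, the methylene carbon; at them C5-C7 breaks and N6-C7 rises to a double bond.

A: Signs aside, the labelled atoms bear 0.15 e less charge at the transition state than at the reactant end of the path. Take 100 steps computed alike whose labelled atoms bear over 0.10 e less charge, signs aside, at the transition state: acetonitrile in the conductor-like model lowers the barrier in 31 of them, leaves it about the same in 35 and raises it in 34; this step is among the 31 with the lower barrier; in SMD acetonitrile lowers this step's barrier. This step's gas-phase barrier is better taken from ωB97M-V/def2-TZVP, which on the same geometries gives 32.8 kcal/mol.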